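Start with the drawings, the ethyl member and then the 2-furyl member: `CC/[CH:9]=[CH:8]/[CH:5]=[CH2:7].O=C[C:6](Cl)=[CH2:4]>>CC[C@H:9]1[CH:8]=[CH:5][CH2:7][C@:6](Cl)(C=O)[CH2:4]1` and `c1coc(/[CH:9]=[CH:8]/[CH:5]=[CH2:7])c1.O=C[C:6](Cl)=[CH2:4]>>O=C[C@:6]1(Cl)[CH2:7][CH:5]=[CH:8][C@@H:9](c2ccco2)[CH2:4]1`. The partner is the same in both, the dienophile `[CH2:4]=[C:6](Cl)C=O`. Its C6 carries the chlorine and the formyl group, and its C4 is a bare methylene end. Two bonds form: C7-C6 joins the open end of the diene to the substituted carbon, and C9-C4 joins the other diene end to the methylene, so a six-membered ring closes. Along the way C5-C8 rises to a double bond, while C7-C5, C8-C9 and C6-C4 each drop to a single bond. The two members differ in one group, the one on C9: an ethyl group in one, a 2-furyl ring in the other. C9 takes part in a new bond, so the group that varies sits right on a reacting atom.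

From the structures one would expect the two groups to act differently. The forecaster reasoned that the ethyl group would be a weak donor with no extended conjugation to offer. The forecaster expected the 2-furyl ring to raise the diene's frontier orbital and narrow its gap to the dienophile's empty orbital. The forecaster expected a partial loss of the ring's conjugation with the diene once C9 went tetrahedral, and it judged that this would blunt the gain. The forecaster concluded that the 2-furyl member would have the clearly lower barrier and guessed a size for the gap.

Unless something else is named, an energy here is an electronic energy at ωB97M-V/def2-TZVP on geometries from B3LYP-D3(BJ)/def2-SVP in the gas phase and a barrier is counted from the separated molecules. Now the barriers. The blind forecast that the 2-furyl member would have the lower barrier does not hold: the barrier in electronic energy above the separated molecules at ωB97M-V/def2-TZVP//B3LYP-D3(BJ)/def2-SVP in the gas phase for the ethyl member, 16.1 kcal/mol, is lower than that for the 2-furyl member, 17.2 kcal/mol. The blind forecast of 3.0 kcal/mol for the gap by which the 2-furyl member would lie below the other, both barriers taken in electronic energy above the separated molecules at ωB97M-V/def2-TZVP//B3LYP-D3(BJ)/def2-SVP in the gas phase, came out 4.1 kcal/mol too large. Set side by side, the barrier in electronic energy above the separated molecules at ωB97M-V/def2-TZVP//B3LYP-D3(BJ)/def2-SVP in the gas phase of the 2-furyl member lies 1.1 kcal/mol above that of the ethyl member.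

Now the transition states. By bond order is meant the Wiberg bond order in the IAO basis, by charge the IAO charge, at B3LYP-D3(BJ)/def2-SVP. The bond to ask about next is C9-C4, at the atom that carries the group. The two members are about the same in the share of its change in bond order that C9-C4 has made, the charge on C7, the charge on C6 and the charge on C4, all at the transition state. Within the ethyl member, C9-C4 is further along than C7-C6 at the transition state of the ethyl member. Turning to the bond at the other end of the diene, the share of its change in bond order that C7-C6 has made at the transition state of the 2-furyl member, 30%, is larger than that at the transition state of the ethyl member, 22%. On C9 itself, the charge on C9 at the transition state of the ethyl member, -0.08 e, is more positive than that at the transition state of the 2-furyl member, -0.12 e. As for the position along the path, the transition state is early in both members.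

Then the far end of the step, the products. Here the reaction energy in electronic energy between the separate, relaxed molecules of the two sides at ωB97M-V/def2-TZVP//B3LYP-D3(BJ)/def2-SVP in the gas phase for the 2-furyl member, -43.5 kcal/mol, is higher than that for the ethyl member, -47.4 kcal/mol. One further pair of barriers closes the comparison: the barrier in electronic energy above the separated molecules at B3LYP-D3(BJ)/def2-SVP in the gas phase for the ethyl member, 9.4 kcal/mol, is lower than that for the 2-furyl member, 11.9 kcal/mol.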